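Which groups sit on the reacting atoms? Nothing else can be settled until that is read off the drawing, so here is one member in full: `C1CC1[N+:7](=[CH2:4])[O-:5].C1COC([C:6]#[CH:2])O1>>C1COC([C:6]2=[CH:2][O:5][N:7](C3CC3)[CH2:4]2)O1`.

The partner on the left, `[CH2:4]=[N+:7]([O-:5])C1CC1`, carries a ring of three carbons on N7. That nitrogen is double-bonded to the methylene carbon C4 and single-bonded to O5, with a formal plus charge on N7 and a formal minus charge on O5. This partner is the same molecule in all four reactions. The partner on the right, `[CH:2]#[C:6]C1OCCO1`, is a terminal alkyne. Its end carbon C2 bears a hydrogen, and its inner carbon C6 bears the group that varies.

What must happen to these atoms? C4-C6 forms and O5-C2 forms, and in the transition state the reacting atoms make a ring of five atoms. C4-N7 drops to a single bond. C6-C2, drawn triple in the alkyne, is drawn double in the product `[CH:2]1=[C:6](C2OCCO2)[CH2:4][N:7](C2CC2)[O:5]1`. In that product C6 stands in the new ring between C4 and C2 and still carries its group. All of this is common to the four reactions.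

What, then, differs? The alkyne alone, and in it the group on C6. Besides the 1,3-dioxolan-2-yl group already drawn, there are three others: `C#CCC#N` carries a cyanomethyl group, `C#CC(F)F` a difluoromethyl group and `C#Cc1ccoc1` a 3-furyl group. The varied group therefore sits directly on a reacting atom in every member, and on the same one, the carbon that receives C4. It is the next atom out that tells the groups apart.

In each member the atom bonded to C6 is a carbon, but that carbon is not the same kind of carbon. In the 1,3-dioxolan-2-yl and difluoromethyl members it is saturated and bears one hydrogen and two heteroatoms: two oxygens in the one, two fluorines in the other. In the cyanomethyl member it is saturated too, and bears two hydrogens and the carbon of the cyano group. In the 3-furyl member it is a ring carbon with a double bond in its own ring and no hydrogen, and the ring oxygen is not bonded to it. So the drawings give two members with heteroatoms on the attached carbon, one with a cyano group a step further out, and one with an unsaturated ring on C6.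

That grouping is a description and nothing more. Does it say how high anything stands? A drawing carries no energy, and each claim from here on needs a number of its own. Three questions are open: how high the barriers are, what the bonds look like at the top, and which other quantity moves from member to member along with the height.

Here the level is ωB97M-V/def2-TZVP//B3LYP-D3(BJ)/def2-SVP in the gas phase, energies are told in electronic energy and a barrier is measured from the complex of the two partners, save where something else is named.

The four transition states stand in rising order of the barrier in electronic energy above the complex of the two partners at ωB97M-V/def2-TZVP//B3LYP-D3(BJ)/def2-SVP in the gas phase: the difluoromethyl member, 15.3 kcal/mol; the 1,3-dioxolan-2-yl member, 17.2 kcal/mol; the cyanomethyl member, 19.5 kcal/mol, and the 3-furyl member, 20.4 kcal/mol, about the same. Across the series the calculation spans a range of 5.1 kcal/mol between the lowest and the highest value of the barrier in electronic energy above the complex of the two partners at ωB97M-V/def2-TZVP//B3LYP-D3(BJ)/def2-SVP in the gas phase in the series.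

A barrier is one number, though, and it is silent on the structure at its top. What has to be known about that structure? Its terms need defining at this point. The bond orders are of Wiberg's kind, in the IAO basis and the charges are IAO charges, at B3LYP-D3(BJ)/def2-SVP.

Where on the path do the saddle points sit? The transition state is early in all four members.

How long is C4-C6 at that point in each member? The optimised structures stand in rising order of the length of C4-C6 at the transition state: the cyanomethyl member, 2.16 Å; the difluoromethyl member, 2.20 Å, and the 1,3-dioxolan-2-yl member, 2.21 Å, and the 3-furyl member, 2.21 Å, about the same.

And the other new bond? The saddle points show an O5-C2 distance of 2.09 Å at the transition state of the cyanomethyl member and an O5-C2 distance of 2.10 Å at the transition state of the 1,3-dioxolan-2-yl member. The remaining two have an O5-C2 distance of 2.08 Å at the transition state of the difluoromethyl member and an O5-C2 distance of 2.06 Å at the transition state of the 3-furyl member.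

Has one new bond come further than the other? At the transition state of the difluoromethyl member, C4-C6 and O5-C2 are about equally far along, and C4-C6 and O5-C2 are about equally far along at the transition state of the 1,3-dioxolan-2-yl member. Likewise, at the transition state of the 3-furyl member, C4-C6 and O5-C2 are about equally far along.

Now the two ends of each path, the reactant complex and the product. The calculation ranks the four reactions in rising order of the reaction energy in electronic energy between the minima at the two ends of the path at ωB97M-V/def2-TZVP//B3LYP-D3(BJ)/def2-SVP in the gas phase: the difluoromethyl member, -47.1 kcal/mol, and the 1,3-dioxolan-2-yl member, -46.3 kcal/mol, about the same; the cyanomethyl member, -42.5 kcal/mol; the 3-furyl member, -40.8 kcal/mol.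

Does the reaction energy go along with the barrier here?

Among the four members, in every pair that differs in both, the lower barrier in electronic energy above the complex of the two partners at ωB97M-V/def2-TZVP//B3LYP-D3(BJ)/def2-SVP in the gas phase goes with the lower reaction energy between the minima at the two ends of the path; in one further pair the barrier differs though the reaction energy does not.

The next place to look is C6, the atom that carries the varied group. What charge does it bear at the saddle point? Computed, the members stand in rising order of the charge on C6 at the transition state: the difluoromethyl member, -0.14 e, and the 1,3-dioxolan-2-yl member, -0.13 e, about the same; the 3-furyl member, -0.09 e, and the cyanomethyl member, -0.09 e, about the same.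

Does that charge go along with the barrier here?

Among the four members, in every pair that differs in both, the lower barrier in electronic energy above the complex of the two partners at ωB97M-V/def2-TZVP//B3LYP-D3(BJ)/def2-SVP in the gas phase goes with the more negative charge on C6 at the transition state; in one further pair the barrier differs though that charge does not.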